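The question is what the step `CCC(=O)[C:4]1=[C:7](F)[C:8](=[O:10])[C:9](=[O:2])[O:3]1>>CCC(=O)[C:4]([C:7](F)=[C:8]=[O:10])=[O:3].[C-:9]#[O+:2]` does to its bonds, how long the two breaking bonds are at the transition state, where that transition state lies on the path and how high the barrier is.

The forecaster thought that C9 would leave with O2 as carbon monoxide in one step. It reasoned that O3 would become a ketone oxygen on C4 and that C8 would become the central carbon of a ketene. The step drawn here, read from left to right, is a loss of carbon monoxide from a furan-2,3-dione to an alpha-oxoketene.

As drawn, the ring of the reactant has five atoms, O3, C4, C7, C8 and C9, with fluorine on C7 and the propanoyl group on C4. Two bonds break, O3-C9 and C9-C8. On the product side, O3-C4 rises to a double bond, C8-C7 rises to a double bond, C9-O2 rises to a triple bond and C7-C4 drops to a single bond.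

The forecaster reasoned that C9-C8 was the stiffer bond and would have to stretch before the ketene at C8 could form. The carbon-oxygen bond O3-C9 was expected to be the weaker one, and it should be somewhat shorter than C9-C8 at the saddle point. Both breaking bonds should be stretched there yet unbroken, and the forecaster judged that the transition state would stand midway along the path. For the barrier, the forecaster reasoned that the two adjacent carbonyl groups would weaken the bonds being cleaved, but that two sigma bonds would still have to break in one step.

Now the geometry, beginning with the two bonds that break. The optimised reactant has O3-C9 measuring 1.39 Å at the reactant end of the path and C9-C8 measuring 1.56 Å. The saddle point has O3-C9 measuring 2.19 Å at the transition state. The forecast of 1.85 Å for O3-C9 was 0.34 Å too short. The carbon-carbon bond shows C9-C8 measuring 2.12 Å. On this distance, the forecast of 2.05 Å for C9-C8 was 0.07 Å too short, which counts as a hit.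

How far have the bonds come at that point? Bond orders are Wiberg bond orders in the IAO basis and charges are IAO charges, at B3LYP-D3(BJ)/def2-SVP. The two breaking bonds show O3-C9 with a bond order of 0.18 at the transition state and C9-C8 with a bond order of 0.33. In the part of the ring that stays, the calculation has O3-C4 with a bond order of 1.62, C8-C7 with a bond order of 1.40 and C7-C4 with a bond order of 1.18. The departing unit carries C9-O2 with a bond order of 2.44. For the ring oxygen, the charges are a charge of -0.31 e on O3 at the reactant end of the path and a charge of -0.41 e on O3 at the transition state. The departing carbon pairs a charge of 0.47 e on C9 at the reactant end of the path with a charge of 0.27 e on C9 at the transition state. Its neighbour in the ring pairs a charge of 0.28 e on C8 at the reactant end of the path with a charge of 0.40 e on C8 at the transition state. Along the path C9-C8 lags behind O3-C9, and the pair of bonds shows a synchronicity of 0.86 at the transition state. O3-C9 stands at 83% of its change in bond order at the transition state, and C9-C8 stands at 63% of its change in bond order. On average the two breaking bonds stand at 73% of their change in bond order. As to where the saddle point lies on the path, the blind forecast that the transition state would be central does not hold: the transition state is late. The path has a single stage.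

The energy of the step comes last. Energies are given in free energy (harmonic, 1 atm) at ωB97M-V/def2-TZVP//B3LYP-D3(BJ)/def2-SVP in the gas phase and a barrier is counted from the minimum at the reactant end of the path, unless something else is named. The step as drawn comes with a 10.7 kcal/mol reaction energy at ωB97M-V/def2-TZVP//B3LYP-D3(BJ)/def2-SVP in the gas phase, in free energy (harmonic, 1 atm), between the minima at the two ends of the path. For the climb to the saddle point, the calculation gives a barrier of 27.0 kcal/mol at ωB97M-V/def2-TZVP//B3LYP-D3(BJ)/def2-SVP in the gas phase, in free energy (harmonic, 1 atm), above the minimum at the reactant end of the path. The blind forecast of 29.0 kcal/mol for the barrier in free energy (harmonic, 1 atm) above the minimum at the reactant end of the path at ωB97M-V/def2-TZVP//B3LYP-D3(BJ)/def2-SVP in the gas phase was 2.0 kcal/mol too high, which counts as a hit.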